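`O=[C:6]1[CH2:1][C@:4](c2ccco2)(C(F)(F)F)[O:9]1`

Notes to self, for later.

Start with what sits where. C4 is the busy atom: it carries a furan ring, joined through the furan carbon next to the furan oxygen, and a trifluoromethyl group, and its other two bonds go to C1 and O9. It has no hydrogen, and it is a stereocentre as drawn. C1 is a plain methylene, with C4 on one side and C6 on the other. C6 is a carbonyl carbon: it holds a doubly bonded oxygen outside the ring, plus C1 and O9. O9 is the ring oxygen, bridging C6 and C4. The ring as drawn has four atoms.

Written out with the labels on the reacting atoms, the step is `O=[C:6]1[CH2:1][C@:4](c2ccco2)(C(F)(F)F)[O:9]1>>O=[C:6]=[O:9].FC(F)(F)[C:4](c1ccco1)=[CH2:1]`.

As drawn, from left to right, this step is a loss of carbon dioxide from a beta-lactone ([2+2] cycloreversion to an alkene).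

Now read the two sides against each other. The two products share no atom, so every link between them has to be cut, and those links are C1-C6 and C4-O9. Two bonds break, then, and those are the two. C1 and C4 are already bonded, and so are O9 and C6, so neither pair needs a new bond. C1-C4 rises to a double bond, and O9-C6 rises to a double bond. On the right, C6 and O9 leave with the carbonyl oxygen as carbon dioxide, while C4 keeps both of its groups and C1 becomes the methylene end of the alkene. The furan ring and the trifluoromethyl group are drawn the same on both sides.

That leaves some things open. Where on the path does the transition state lie? How high is the climb to it, and how many stages does the path have? Do C1-C6 and C4-O9 change together, or one after the other?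

Ground rules for the numbers: unless something else is named, an energy here is an electronic energy at B3LYP-D3(BJ)/def2-SVP in the gas phase, and a barrier is counted from the minimum at the reactant end of the path. Also, bond orders are Wiberg bond orders in the IAO basis.

The pair to watch from here on is C1-C6 and C4-O9, the two bonds that have to go. On the calculated path, 1% into the stretch of the path in which the bonds change, the electronic energy at B3LYP-D3(BJ)/def2-SVP in the gas phase stands at 6.3 kcal/mol above the minimum at the reactant end of the path; C1-C6 is 1.52 Å long (bond order 0.94), C4-O9 is 1.63 Å long (0.79).

Next, the top of the climb. Where does it sit? The transition state comes at 58% of the stretch of the path in which the bonds change, and judged by how far the bond changes have come, the transition state is central.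

How high is it? The calculation arrives at a barrier in electronic energy above the minimum at the reactant end of the path at B3LYP-D3(BJ)/def2-SVP in the gas phase that comes to 29.5 kcal/mol. Beside that number stands a barrier in electronic energy above the minimum at the reactant end of the path at ωB97M-V/def2-TZVP//B3LYP-D3(BJ)/def2-SVP in the gas phase that comes to 39.0 kcal/mol.

How many stages are there? The path has a single stage.

Now the sequence, with the same two bonds in view. Along the path C4-O9 changes before C1-C6. The places on the path to note down for each bond: C4-O9 is half changed at 36% of the stretch of the path in which the bonds change, and C1-C6 is half changed at 66% of that stretch. For the saddle point itself, at the transition state, C1-C6 is less advanced than C4-O9.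

Then the same two bonds once more, this time on the product side of the saddle point. There, 77% into the stretch of the path in which the bonds change, the electronic energy at B3LYP-D3(BJ)/def2-SVP in the gas phase stands at 19.7 kcal/mol above the minimum at the reactant end of the path; C1-C6 is 1.94 Å long (bond order 0.29), C4-O9 is 2.38 Å long (0.03).

The point at 77% of that stretch is not the path's end: its energy stands 38.6 kcal/mol above the minimum at the product end of the path. The step has a reaction energy in electronic energy between the minima at the two ends of the path at B3LYP-D3(BJ)/def2-SVP in the gas phase that comes to -18.9 kcal/mol.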